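`[H]/N=[C:5](\C)[N+:4]([O-:1])=[C:6](C)C`

Let us take this rearrangement slowly, and let us begin with the bonds. C6-C5 forms, and C5-N4 breaks. Those are the two changes you can read straight off the drawn structures, so keep your eye on three atoms: C5, N4 and C6.

Here is the reactant, `[H]/N=[C:5](\C)[N+:4]([O-:1])=[C:6](C)C`. What is attached to what? N4 carries a formal positive charge and holds three neighbours: the oxygen O1, which carries the formal negative charge, the carbon C6 through a double bond, and the carbon C5 through a single bond. C6 bears two methyl groups. C5 bears one methyl group and is doubly bonded to a nitrogen that carries a hydrogen.

Now the product, `[H]/N=[C:5](\C)[C:6](C)(C)[N:4]=[O:1]`. C5 has left N4 and is bonded to C6. C6 has four single bonds: to its two methyl groups, to C5 and to N4. In the drawing C6-N4 drops to a single bond, and N4-O1 rises to a double bond. The formal charges are gone. The group around C5 has kept its methyl group and its double bond to nitrogen; it has simply moved from one atom to the neighbouring one.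

What does that mean for the transition state? C5, N4 and C6 form a three-membered ring there, and N4-O1 lies outside that ring.

You now have the questions. Where on the path does the transition state lie? How far have C6-C5 and C5-N4 each come at that point? How high is the barrier?

Two conventions before we walk. For the bonds, by bond order is meant the Wiberg bond order in the IAO basis. For the energies, unless something else is named, an energy here is an electronic energy at B3LYP-D3(BJ)/def2-SVP in the gas phase, and a barrier is counted from the minimum at the reactant end of the path.

Start at the reactant end and look at the distance from C5 to C6 and at the bond that still holds C5 on N4: 2% into the stretch of the path in which the bonds change, the electronic energy at B3LYP-D3(BJ)/def2-SVP in the gas phase stands at 35.8 kcal/mol above the minimum at the reactant end of the path; C6-C5 is 2.27 Å long (bond order 0.06), C5-N4 is 1.49 Å long (0.87).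

Where is the top? In the calculation the transition state lies at 49% of the stretch of the path in which the bonds change. Look at the same two bonds there: 49% into the stretch of the path in which the bonds change, the electronic energy at B3LYP-D3(BJ)/def2-SVP in the gas phase stands at 50.1 kcal/mol above the minimum at the reactant end of the path; C6-C5 is 1.96 Å long (bond order 0.39), C5-N4 is 1.71 Å long (0.55). And how do the two compare at this point? The computed bond orders say that at the transition state, C6-C5 and C5-N4 are about equally far along. As for the course of the whole rearrangement, the path runs in one stage.

How high is that top, then? Along this path the molecule meets a barrier of 50.1 kcal/mol in electronic energy above the minimum at the reactant end of the path at B3LYP-D3(BJ)/def2-SVP in the gas phase. A second energy evaluation on the same geometries yields a barrier of 49.2 kcal/mol in electronic energy above the minimum at the reactant end of the path at ωB97M-V/def2-TZVP//B3LYP-D3(BJ)/def2-SVP in the gas phase.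

Now go on to the product end and ask once more where C5 stands between its two partners: 99% into the stretch of the path in which the bonds change, the electronic energy at B3LYP-D3(BJ)/def2-SVP in the gas phase stands at 20.8 kcal/mol above the minimum at the reactant end of the path; C6-C5 is 1.60 Å long (bond order 0.88), C5-N4 is 2.15 Å long (0.05).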